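The methyl member: `C[C@H:2]1[CH:8]=[CH:1][CH2:4][N:6]=[N:7]1>>C/[CH:2]=[CH:8]\[CH:1]=[CH2:4].[N:6]#[N:7]`. The pentafluorophenyl member: `Fc1c(F)c(F)c([C@@H:2]2[CH:8]=[CH:1][CH2:4][N:6]=[N:7]2)c(F)c1F>>Fc1c(F)c(F)c(/[CH:2]=[CH:8]\[CH:1]=[CH2:4])c(F)c1F.[N:6]#[N:7]`.

As drawn, from left to right, either reaction is a retro-Diels-Alder loss of dinitrogen from a 3,6-dihydropyridazine to a diene.

The single change between the two structures is the group on C2: a methyl group in the methyl member and, in the pentafluorophenyl member, a benzene ring that carries five fluorines and is joined through its sixth carbon. The rest of each reactant is the same six-membered ring, with two adjacent nitrogens, one carbon-carbon double bond and one methylene group. Around the ring, C2 is bonded to N7, N7 to N6, N6 to C4, C4 to C1, C1 to C8, and C8 back to C2; the double bonds are N6-N7 and C8-C1. C2 also bears one hydrogen and is a stereocentre.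

In both members, C2-N7 breaks and C4-N6 breaks, and no new bond joins atoms that were apart. C2-C8 rises to a double bond, C1-C4 rises to a double bond, N6-N7 rises to a triple bond, and C8-C1 drops to a single bond. The varied group stands directly on C2, an atom that loses its bond to nitrogen; C4, the other such atom, carries two hydrogens and no group. N6 and N7 leave as dinitrogen. C2, C8, C1 and C4 make up the diene, which has a methylene end at C4, the varied group on C2, and a C2-C8 double bond drawn cis.

A gap is called only where it is larger than 1.0 kcal/mol; both members' barriers are counted from the reactant at its lowest located minimum; the kind of energy and the level stay the same throughout: electronic energy, at B3LYP-D3(BJ)/def2-SVP; both media use one set of geometries, optimised in the gas phase.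

The methyl member comes to a barrier of 11.9 kcal/mol in the gas phase, the pentafluorophenyl member to one of 9.6 kcal/mol: the two lie 2.3 kcal/mol apart, and the pentafluorophenyl member has the lower barrier.

In a conductor-like polarizable continuum model of toluene the barrier is 13.1 kcal/mol for the methyl member and 10.6 kcal/mol for the pentafluorophenyl member; the gap is 2.5 kcal/mol, and the lower barrier is the pentafluorophenyl member's.

The methyl member's barrier moves by +1.2 kcal/mol from the gas phase to the conductor-like model of toluene, the pentafluorophenyl member's by +1.0 kcal/mol; with its sign, as the pentafluorophenyl member's barrier less the methyl member's, the gap reads -2.3 kcal/mol and then -2.5 kcal/mol: a move of 0.2 kcal/mol.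

Over 315 counted pairs, made of 253 reactions of this class, the sizes of the moves have these medians: 1.1 kcal/mol for a barrier, 0.2 kcal/mol for a gap; for eight of ten gaps the move is 0.4 kcal/mol or less; the order that is called in the gas phase, in 144 pairs, stands in the conductor-like model of toluene in 127, is turned round in none and is too close to call in 17; this pair is one of those counted.

If a further pair of this class is in question, carry the gap over from the gas phase to the conductor-like model of toluene unchanged and allow 0.4 kcal/mol, which covers eight cases of ten; a barrier by itself moves by 1.1 kcal/mol in the median, at least twice as far as a gap (0.2 kcal/mol); how true the continuum model is lies outside these numbers.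

This pair's own move of the gap, 0.2 kcal/mol, lies within the 0.4 kcal/mol that covers eight cases of ten; and the order stands: the lower barrier is the pentafluorophenyl member's in the gas phase and in the conductor-like model of toluene.

How often such an estimate holds was counted on some computed cases of the class; for further cases it may hold less often.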